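Look at the drawing with me: `C[C:5](=O)[C@@H:2](O)N/[N:1]=[CH:9]\C>>C[C:5](=O)[C@@H:9](C)[N:1]1N[C@@H:2]1O`. What sits at the reacting atoms? C5 is a ketone carbon: it carries a methyl group and its carbonyl oxygen, and it is bonded to C2. C2 bears a hydroxyl group, a hydrogen and a nitrogen with a hydrogen of its own, and that nitrogen is bonded to N1. N1 is doubly bonded to C9, which carries a hydrogen and a methyl group. In this step, as in every member of its class, a carbon-carbon bond forms, a carbon-nitrogen bond forms, a carbon-carbon bond breaks and a carbon-nitrogen double bond becomes a single bond; the members are steps that start from one molecule, all from a public data set and recomputed here. The sorting looks at the changing bonds and at which of them share an atom, at nothing beyond in the molecule; the members hold up to 10 non-hydrogen atoms.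

Which bonds are these in our molecule? C2-C5 breaks and C5-C9 forms. C2-N1 forms, and C9-N1 drops to a single bond. At the saddle point, the reacting atoms C2, C5, C9 and N1 form a ring of four atoms. And what is new in the product, `C[C:5](=O)[C@@H:9](C)[N:1]1N[C@@H:2]1O`? It holds a three-membered ring made of C2, N1 and the second nitrogen, with the hydroxyl group on C2. C9 now bears the acetyl group, a methyl group, a hydrogen and N1.

Electronic energies in the gas phase, barriers from the minimum at the reactant end of the path; both levels on geometries from B3LYP-D3(BJ)/def2-SVP. This step's barrier is 99.4 kcal/mol at B3LYP/def2-SVP and 97.6 kcal/mol at B3LYP-D3(BJ)/def2-SVP: it moves by -1.8 kcal/mol. Eight of ten of the 101 steps of its class computed alike show a move between -1.7 kcal/mol and 0.0 kcal/mol, with a median of -0.6 kcal/mol: this step lies under the lower end of that span. The class's median move, -0.6 kcal/mol, is smaller than the allowance, so it is the allowance that counts; take the barrier at B3LYP/def2-SVP of a next step computed alike and add the median of its class; the barrier at B3LYP-D3(BJ)/def2-SVP should lie within 1.1 kcal/mol of that: of the steps counted, eight of ten or more bear that out. This step's own barriers, 99.4 kcal/mol at B3LYP/def2-SVP and 97.6 kcal/mol at B3LYP-D3(BJ)/def2-SVP, differ by 1.8 kcal/mol; once the median is added the distance is 1.2 kcal/mol (the sum: 98.8 kcal/mol): outside the allowance. The 101 steps counted include this step.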